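Two bonds have to be made in `C/[N:1]=[N+:8](\C)[N-:7]C(=O)C(F)(F)F.C1CC1[CH:4]=[CH2:2]>>C[N:1]1[N:8](C)[N:7](C(=O)C(F)(F)F)[CH2:2][C@@H:4]1C1CC1`: N1-C4 and N7-C2. As drawn, from left to right, this step is a 1,3-dipolar cycloaddition of an azimine to an alkene. Does anything break outright? As drawn, no: N1-N8 drops to a single bond, and C4-C2 drops to a single bond.

Take the left-hand molecule, `C/[N:1]=[N+:8](\C)[N-:7]C(=O)C(F)(F)F`, and read along its chain of three nitrogens. N1 stands at one end of the chain; it carries a methyl group and is double-bonded to N8. N8, the middle nitrogen, carries the second methyl group and the formal positive charge. N7, at the other end, carries the formal negative charge and a trifluoroacetyl group: a carbonyl carbon attached to N7, with a trifluoromethyl group on that carbon. Overall the molecule is neutral.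

And the partner, `[CH2:2]=[CH:4]C1CC1`? It is an alkene with two different ends. C2 is a methylene end, with two hydrogens. C4 bears one hydrogen and a cyclopropyl ring of three carbons, drawn intact on both sides of the arrow.

Which end of the alkene meets which end of the chain? As drawn, N1, with its methyl group, bonds to C4, the carbon with the cyclopropyl ring, and N7, with its trifluoroacetyl group, bonds to C2, the methylene end. N8 takes no new bond.

What is new in the product, `C[N:1]1[C@@H:4](C2CC2)[CH2:2][N:7](C(=O)C(F)(F)F)[N:8]1C`? A saturated ring of five atoms, made up of N1, N8, N7, C2 and C4, with both formal charges gone. C2 is now a ring methylene, and C4 is a ring carbon drawn as a stereocentre.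

Barriers from the separated molecules, in electronic energy, in the gas phase, on geometries optimised at B3LYP-D3(BJ)/def2-SVP. Between M06-2X/def2-TZVP and ωB97M-V/def2-TZVP this step's barrier moves by -1.3 kcal/mol: from 11.4 kcal/mol to 10.1 kcal/mol. That move has a median of -0.6 kcal/mol in its class (154 steps computed alike) and runs from -1.4 kcal/mol to +0.2 kcal/mol in eight of ten: this step lies inside that span. In eight of ten or more of these steps the class's median, added to the barrier at M06-2X/def2-TZVP, gave the barrier at ωB97M-V/def2-TZVP to within 0.8 kcal/mol: on a next step of the class computed alike allow for that much. Tried on this step: 10.8 kcal/mol expected, 10.1 kcal/mol found at ωB97M-V/def2-TZVP: off by 0.7 kcal/mol, inside the allowance.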